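`c1cc(Cl)cc(c1/C=C1/C(=O)N([C@H]([C:9]([O-:3])=O)CCC)C(=S)S1)Cl.[CH3:1][Br:7]`

A: How high is the barrier when O3 bonds to C1 and bromide leaves?

B: Structures before numbers. What is drawn?

A: `c1cc(Cl)cc(c1/C=C1/C(=O)N([C@H]([C:9]([O-:3])=O)CCC)C(=S)S1)Cl.[CH3:1][Br:7]>>C1(=O)N(C(S/C1=C\c1c(Cl)cc(Cl)cc1)=S)[C@@H](CCC)[C:9]([O:3][CH3:1])=O.[Br-:7]`

B: Name the change.

A: What happens here is a halide displacement at carbon by a carboxylate. O3 sits on the carboxylate carbon C9 and bears the formal negative charge. C1 is the methyl carbon, with three hydrogens and Br7. O3-C1 forms and C1-Br7 breaks. The products are a methyl ester and bromide.

B: What stands next to the reacting atoms?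

A: C9 is joined to a carbon that bears a propyl chain and a ring nitrogen. That ring has five members: the nitrogen, a carbonyl carbon, a thiocarbonyl carbon, a sulfur and a carbon with a double bond to a carbon that bears a dichlorophenyl group. C1 carries only its hydrogens beside the bromine.

B: Two questions, then. How long are O3-C1 and C1-Br7 in the transition state, and what bond orders do they have there?

A: The saddle point shows lengths of 2.01 Å for O3-C1 and 2.39 Å for C1-Br7 at the saddle point. Beside these stand C1-Br7 at 1.97 Å at the start of the path and O3-C1 at 1.45 Å at the path's end.

B: And the bond orders?

A: For these, GFN2-xTB supplied the Wiberg bond orders and the charges. The optimised structure has O3-C1 with a bond order of 0.32 in the transition structure and C1-Br7 with a bond order of 0.57.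

B: C9-O3 is drawn single on both sides. What does the calculation say of it?

A: That carbon-oxygen bond appears as C9-O3 with a bond order of 1.41.

B: Call the carboxylate partner the substrate. Which partner gives electrons?

A: Between the two, the substrate has given up charge at the saddle point, and the bromomethane has taken up charge at the transition state.

B: Now the height.

A: For energies, counting starts at the partners' complex, in gas-phase electronic energy, unless said otherwise. The source of the energies and coordinates is OrbMol v2, a neural network potential. The calculation shows a barrier that comes to 14.2 kcal/mol. One initial conformer stands behind the barrier. The potential mimics ωB97M-V/def2-TZVPD.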